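`Fc1cccc([C:3]#[N+:8][O-:9])c1.CC(=O)[C:6]#[CH:7]`

Start with what is drawn. C3 carries a benzene ring with a fluorine atom on it and is triply bonded to N8, which bears a positive formal charge and is joined to the negatively charged O9. In the alkyne, C6 carries an acetyl group, and its triple-bond partner C7 carries a hydrogen atom. The reaction as drawn is `Fc1cccc([C:3]#[N+:8][O-:9])c1.CC(=O)[C:6]#[CH:7]>>CC(=O)[c:6]1[c:3](-c2cccc(F)c2)[n:8][o:9][cH:7]1`. The step drawn here, read from left to right, is a 1,3-dipolar cycloaddition of a nitrile oxide to an alkyne. C3-C6 and O9-C7 are the two new bonds, and the reacting atoms form a ring of five atoms at the transition state.

How high is the barrier of this step? A number needs its conventions. The level is ωB97M-V/def2-TZVP//B3LYP-D3(BJ)/def2-SVP in the gas phase, the energies are given in electronic energy and a barrier is counted from the separated molecules, unless something else is named. On that footing the saddle point has a barrier that comes to 10.1 kcal/mol above the separated molecules, in electronic energy at ωB97M-V/def2-TZVP//B3LYP-D3(BJ)/def2-SVP in the gas phase.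

What becomes of this figure when the kind of energy changes? With zero-point energy included, the saddle point has a barrier that comes to 10.8 kcal/mol above the separated molecules, in electronic energy with zero-point energy at ωB97M-V/def2-TZVP//B3LYP-D3(BJ)/def2-SVP in the gas phase. The next kind brings a barrier that comes to 10.5 kcal/mol above the separated molecules, in enthalpy at ωB97M-V/def2-TZVP//B3LYP-D3(BJ)/def2-SVP in the gas phase. Free energy comes next, and the calculation yields a barrier that comes to 23.1 kcal/mol above the separated molecules, in free energy (harmonic, 1 atm) at ωB97M-V/def2-TZVP//B3LYP-D3(BJ)/def2-SVP in the gas phase.

How are the soft vibrations handled? The treatment of low modes after Grimme gives each vibration an entropy between that of a harmonic oscillator and that of a free rotor, the softer the vibration the closer to the rotor, while zero-point energy and enthalpy stay harmonic. This treatment yields a barrier that comes to 24.2 kcal/mol above the separated molecules, in free energy (low modes after Grimme, 1 atm) at ωB97M-V/def2-TZVP//B3LYP-D3(BJ)/def2-SVP in the gas phase.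

What does the standard state do? Now the reference passes from a pressure to a concentration. The harmonic treatment then yields a barrier that comes to 21.2 kcal/mol above the separated molecules, in free energy (harmonic, 1 M) at ωB97M-V/def2-TZVP//B3LYP-D3(BJ)/def2-SVP in the gas phase. With low modes after Grimme, the saddle point has a barrier that comes to 22.3 kcal/mol above the separated molecules, in free energy (low modes after Grimme, 1 M) at ωB97M-V/def2-TZVP//B3LYP-D3(BJ)/def2-SVP in the gas phase.

From where is the barrier counted? The two partners also form a complex, and that complex is a starting point of its own. The saddle point then has a barrier that comes to 16.6 kcal/mol above the complex of the two partners, in electronic energy at ωB97M-V/def2-TZVP//B3LYP-D3(BJ)/def2-SVP in the gas phase. The same starting point also brings a barrier that comes to 18.5 kcal/mol above the complex of the two partners, in free energy (harmonic, 1 M) at ωB97M-V/def2-TZVP//B3LYP-D3(BJ)/def2-SVP in the gas phase.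

How far apart do the two zeros lie? Counted from the complex of the two partners the barrier in electronic energy at B3LYP-D3(BJ)/def2-SVP in the gas phase is 8.2 kcal/mol higher than counted from the separated molecules. One caution: in a basis of this size each partner borrows the other's basis functions once the two are close, which lowers the complex and the transition state by a few kcal/mol against the separated molecules (basis-set superposition).

Where does the step lead? The product `CC(=O)[c:6]1[cH:7][o:9][n:8][c:3]1-c1cccc(F)c1` holds C3, N8, O9, C7 and C6 in one ring of five atoms. The step has a reaction energy that comes to -79.5 kcal/mol between the minima at the two ends of the path, in electronic energy at ωB97M-V/def2-TZVP//B3LYP-D3(BJ)/def2-SVP in the gas phase. The path also has a reaction energy that comes to -73.6 kcal/mol between the minima at the two ends of the path, in electronic energy at B3LYP-D3(BJ)/def2-SVP in the gas phase.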